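`C1N(CCC1)[CH2:9][c:7]1[c:6]([n:3]c2n1ccc(N1CCN(C3CCCC3)CC1)c2)-[c:5]1[cH:8]cc(OC)c[c:2]1[O:1]C`

This molecule has a benzene ring carrying two methoxy groups, and through its C5 that ring is joined by a single bond to C6 of a five-membered ring. The five-membered ring holds N3 and shares an edge with a six-membered ring, which carries a piperazine whose far nitrogen bears a cyclopentyl ring, and a pyrrolidine ring sits at the end of a short arm on C7. Your question was a short one: what does it cost to swing the benzene ring about that single bond? Here is the drawing, the same at start and end: `C1N(CCC1)[CH2:9][c:7]1[c:6]([n:3]c2n1ccc(N1CCN(C3CCCC3)CC1)c2)-[c:5]1[cH:8]cc(OC)c[c:2]1[O:1]C`. The moving part is the bond C6-C5, and no bond forms or breaks along the way. The step is a biaryl-type turn through the plane. Everything after the forecast below comes from one calculation. The neural network potential OrbMol v2 supplied both energies and geometries. Next to the axis, C7 bears a methylene carbon, N3 is bare, C2 bears a methoxy group and C8 bears a hydrogen.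

The forecaster, given only the drawing and the motion, judged this crossing the less crowded arrangement on offer, with small partners facing large ones: the methoxy oxygen beside the bare ring nitrogen, and H8 beside the methylene arm. It reckoned that the contact between H8 and that methylene would be eased by the wide outer angles of a five-membered ring and by the arm swinging out of the plane. It took the lone-pair repulsion between N3 and the oxygen on C2 to be real but modest, and supposed the methoxy group could rotate or splay to soften it. It also thought that flattening would win back conjugation between the electron-rich rings, which would trim the price. Even so, it judged that the methoxy group and the arm together would hold the minimum clearly twisted, beyond an unhindered biaryl. It pictured a moderate cost, with some in-plane bending at C5 and C6 and the arm turning away, and it saw nothing steeper ahead, because no pair of bulky groups met directly on this path.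

Now the calculation, beginning with the crossing itself. At the transition state C7 faces C8 and N3 faces C2. A second flat form, C7 beside C2, was left out. At the saddle point the angle between the two ring planes comes to 3°; it is about 75° in the first minimum and about 70° in the second minimum. On the twist at the start the forecaster said 50°, which is about 25° too narrow. The dihedral angle C7-C6-C5-C2 measures 176° at the saddle. On the edge where C7 faces C8, the closest contact at the saddle point is H9···H8 at 1.77 Å, and where N3 passes C2, N3···O1 closes to 2.62 Å at the transition state. In the first minimum the angle N3-C6-C5 is 122°, at the saddle point 120°, in the second minimum 122°. C6-C5 passes from 1.48 Å through 1.49 Å in the transition state to 1.48 Å.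

Now for the cost you asked about. Energies are gas-phase electronic energy, counted from the starting minimum, unless said otherwise. Your swing carries an 8.9 kcal/mol barrier in electronic energy, alongside a free energy barrier of 10.1 kcal/mol at 298 K (low modes treated after Grimme). The barrier rests on a single starting conformer. The end minus the start is 0.7 kcal/mol in electronic energy, too little to call one the lower, and the free energy of the step at 298 K comes to 0.7 kcal/mol. The potential aims to copy ωB97M-V/def2-TZVPD. The guess of 5.0 kcal/mol for the barrier in electronic energy turned out 3.9 kcal/mol too low.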